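The bonds to be made and broken can be read from the labelled reaction `[H]/N=[CH:5]/[O:1]CC#N.O=[CH:2]O>>N#CC[OH:1].[H]/N=[CH:5]/[C:2](=O)O`. In this step, as in every member of its class, a carbon-carbon bond forms, a hydrogen-oxygen bond forms, a carbon-hydrogen bond breaks and a carbon-oxygen bond breaks; the members are steps that start from two molecules, all from a public data set and recomputed here. For the class it counts which bonds change and which of them share an atom, nothing else in the molecules; no member has more than 10 non-hydrogen atoms. C2-C5 forms and O1-H2 forms, while H2-C2 breaks and O1-C5 breaks. The molecule `[H]/N=[CH:5]/[O:1]CC#N` carries the imine carbon C5, which bears one hydrogen, a double bond to a nitrogen with its own hydrogen, and a single bond to O1. O1 stands between C5 and a methylene carbon, and that methylene carbon carries the cyano group. Its partner `O=[CH:2]O` is formic acid, whose carbon C2 bears H2, a doubly bonded oxygen and a hydroxyl group. H2 is the hydrogen on carbon of the acid, and C2 and C5 are both carbons with a double bond to a heteroatom. At the saddle point O1, C5, C2 and H2 form a ring of four atoms. New in `N#CC[OH:1]` is the hydroxyl group: O1 now bears the former H2 and the methylene carbon. New in `[H]/N=[CH:5]/[C:2](=O)O` is the link between the imine carbon and a carboxylic acid group: C5 now bears C2 in place of O1, and C2 bears C5 in place of H2. Geometries from B3LYP-D3(BJ)/def2-SVP; on them electronic energies in the gas phase, barriers from the separated molecules. At B3LYP/def2-SVP this step's barrier is 83.4 kcal/mol, at B3LYP-D3(BJ)/def2-SVP 79.1 kcal/mol: a move by -4.3 kcal/mol. Its class, 72 steps computed alike, has a median of -5.5 kcal/mol for that change, with eight of ten from -7.0 kcal/mol to -4.1 kcal/mol: this step lies inside that span. In eight of ten or more of these steps the class's median, added to the barrier at B3LYP/def2-SVP, gave the barrier at B3LYP-D3(BJ)/def2-SVP to within 1.5 kcal/mol: on a next step of the class computed alike allow for that much. With nothing added this step's barriers at B3LYP/def2-SVP and at B3LYP-D3(BJ)/def2-SVP lie 4.3 kcal/mol apart; once the median is added the distance is 1.2 kcal/mol (the sum: 77.9 kcal/mol): within the allowance. The 72 steps counted include this step.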